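Look with me at the groups around the reacting atoms in `C/[C:1](=[NH+:2]/[CH-:9]C)[C:6](C)(C)[NH2:5]>>C[C:1]([NH:2][CH:9](C)[NH2:5])=[C:6](C)C`. On the left, C1 carries a methyl group and is joined by a double bond to N2, which bears one hydrogen and the formal plus charge. N2 is also bonded to C9, and C9 bears a methyl group, one hydrogen and the formal minus charge. Next to C1 stands C6, a carbon with two methyl groups and the amino group, whose nitrogen is N5.

Now the right-hand side. What has happened to the amino group? It is bonded to C9. C9 keeps its methyl group and its hydrogen, C6 keeps its two methyl groups, and C1 keeps its methyl group. N2 still has its one hydrogen and stands between C1 and C9, and the two formal charges are gone. Count the hydrogens on N5 and you find two on each side. No hydrogen changes its place, and one molecule goes in and one comes out.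

So what must change? C9-N5 forms and C6-N5 breaks. C1-C6 rises to a double bond, and C1-N2 drops to a single bond. One nitrogen thus changes its carbon partner, and the drawing leaves three things open. Where on the path does the transition state lie? How high is it? And do the two bonds to N5 change together, or one after the other?

You need two conventions for what comes next. Barriers are counted from the minimum at the reactant end of the path; unless something else is named they are given in electronic energy, in the gas phase, at B3LYP-D3(BJ)/def2-SVP. Also, by bond order is meant the Wiberg bond order in the IAO basis, by charge the IAO charge.

Put your eye on N5 and its two carbons, C9 and C6. 26% into the stretch of the path in which the bonds change, the electronic energy at B3LYP-D3(BJ)/def2-SVP in the gas phase stands at 37.3 kcal/mol above the minimum at the reactant end of the path; C9-N5 is 1.90 Å long (bond order 0.40), C6-N5 is 1.49 Å long (0.94).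

Where is the top of the path? The transition state lies at 55% of the stretch of the path in which the bonds change, and judged by how far the bond changes have come, the transition state is central.

How high is that top? The calculation gives a barrier in electronic energy above the minimum at the reactant end of the path at B3LYP-D3(BJ)/def2-SVP in the gas phase that comes to 40.9 kcal/mol. Right beside it stands a barrier in electronic energy above the minimum at the reactant end of the path at ωB97M-V/def2-TZVP//B3LYP-D3(BJ)/def2-SVP in the gas phase that comes to 31.9 kcal/mol.

Now take the two bonds to N5 in turn. Does one of them trail the other? Along the path C6-N5 lags behind C9-N5. Where does each reach its midway mark? C9-N5 is half changed at 32% of the stretch of the path in which the bonds change, and C6-N5 is half changed at 69% of that stretch. And is there a break in the path between those two marks? Along the path the bonds change in one stage.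

Go to the other side of the transition state and look at the same two bonds again, the one N5 is gaining on C9 and the one it is giving up on C6. 74% into the stretch of the path in which the bonds change, the electronic energy at B3LYP-D3(BJ)/def2-SVP in the gas phase stands at 35.6 kcal/mol above the minimum at the reactant end of the path; C9-N5 is 1.51 Å long (bond order 0.91), C6-N5 is 1.87 Å long (0.41). At 74% of that stretch the path is not yet at its end: the energy there lies 65.3 kcal/mol above the minimum at the product end of the path. The step has a reaction energy of -29.7 kcal/mol in electronic energy between the minima at the two ends of the path at B3LYP-D3(BJ)/def2-SVP in the gas phase.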